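Student: In `C[CH:4]=[O:2].N/[CH:9]=[CH:6]/O>>C[CH:4]1[O:2][CH:6](O)[CH:9]1N`, how far apart do two kinds of calculation put the barrier, and what do I allow for on a next step of this sort?

Tutor: The bonds to make are C4-C9 and O2-C6, while C6-C9 drops to a single bond and C4-O2 drops to a single bond. A class here gathers steps in which the same bonds change; in this step a carbon-carbon bond forms, a carbon-oxygen bond forms, a carbon-carbon double bond becomes a single bond and a carbon-oxygen double bond becomes a single bond; its fellow members are steps that start from two molecules, from a public data set, recomputed here. The sorting looks at the changing bonds and at which of them share an atom, at nothing beyond in the molecules; the members hold up to 10 non-hydrogen atoms. Take the first molecule, `C[CH:4]=[O:2]`, which is acetaldehyde. C4 is its carbonyl carbon, with a methyl group and one hydrogen beside the double bond to O2. The second molecule, `N/[CH:9]=[CH:6]/O`, is an alkene with one substituent on each end: C9 bears an amino group and one hydrogen, and C6 bears a hydroxyl group and one hydrogen. The carbonyl group of the first molecule meets the C6-C9 double bond of the second, with C4 pairing with C9 and O2 pairing with C6. At the saddle point the reacting atoms form a ring of four atoms. The product is an oxetane, a four-membered ring closed by the new bonds. O2 is the ring oxygen, bonded to C4 and C6; C4 bears the methyl group, C6 the hydroxyl group, and C9, bonded to both C4 and C6, the amino group. Counted from the separated molecules: electronic energies, gas phase, geometries from B3LYP-D3(BJ)/def2-SVP throughout. This step's barrier reads 42.3 kcal/mol at M06-2X/def2-TZVP and 40.6 kcal/mol at ωB97M-V/def2-TZVP, a move by -1.7 kcal/mol. Its class, 193 steps computed alike, has a median of -1.5 kcal/mol for that change, with eight of ten from -2.3 kcal/mol to -0.9 kcal/mol: this step lies inside that span. Add the class's median to a barrier at M06-2X/def2-TZVP: in eight of ten or more of these steps the sum lay within 0.8 kcal/mol of the barrier at ωB97M-V/def2-TZVP; on a next step of the class allow for as much. Taken as it is, this step's barrier at M06-2X/def2-TZVP misses the one at ωB97M-V/def2-TZVP by 1.7 kcal/mol; with the median added the sum reads 40.8 kcal/mol and misses by 0.2 kcal/mol: within the allowance. This step belongs to the 193 steps counted.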